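The question is what happens in the step `CC(C)c1cc[n:6][c:7]([N:9]=[N+:8]=[N-:4])c1>>CC(C)c1cc[n:6]2[c:7](c1)[n:9][n:8][n:4]2`: which bonds change, and how high is the barrier?

The azide group sits on C7, and C7 is the ring carbon directly next to the ring nitrogen N6. N6 bears no substituent and no hydrogen. The isopropyl group stands on the ring carbon opposite N6, with one unsubstituted ring carbon between it and C7; none of the bonds that change touches that group, and it appears unaltered on both sides of the arrow. The azide is a chain of three nitrogens: N9 is bonded to C7, N8 in the middle bears the formal positive charge, and N4 at the end bears the formal negative charge.

Both sides of the arrow hold the same atoms, so nothing is lost and nothing is added: one molecule rearranges its own bonds. Comparing the two drawings, the end of the chain is bonded to the ring nitrogen in the product: N6-N4 forms. That is the one new bond, and no bond breaks. The product as drawn has a five-membered ring fused to the six-membered ring, and four of the five atoms of the new ring are nitrogen. The formal charges of the azide are gone in the product, and N6 has three bonds within the ring system. C7-N9, drawn single in the reactant, gains double-bond character and belongs to the new ring in the product. The step is thus the closure of the end of the azide onto N6.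

Each number in a solvent rests on single points at the gas-phase geometries, in electronic energy at B3LYP-D3(BJ)/def2-SVP, and is set against the gas phase; the barrier is counted from the minimum at the reactant end of the path; up to 0.5 kcal/mol counts as about the same.

The calculation finds a barrier of 20.3 kcal/mol in the gas phase for this ring closure.

With the conductor-like model, acetonitrile lowers the barrier by 1.5 kcal/mol; toluene lowers it by 0.8 kcal/mol.

With SMD, acetonitrile lowers the barrier by 2.3 kcal/mol; toluene lowers it by 1.5 kcal/mol.

Between the conductor-like model and SMD the barrier differs most for acetonitrile: by 0.8 kcal/mol, SMD's being the lower.

The charges are IAO charges.

The labelled atoms are the ring nitrogen N6, the ring carbon C7 that carries the azide, and the three azide nitrogens N9, N8 and N4; at them N6-N4 forms, C7-N9 gains double-bond character and N8-N4 drops in bond order.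

Signs aside, the labelled atoms bear 0.37 e less charge at the transition state than at the reactant end of the path.

In every 100 steps computed alike whose labelled atoms bear over 0.10 e less charge, signs aside, at the transition state, acetonitrile in the conductor-like model lowers the barrier in 31, raises it in 33 and leaves it about the same in 36: this step belongs to the 31 with the lower barrier; in SMD acetonitrile lowers this step's barrier.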